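What sits on the reacting atoms? Read the drawing first: `CO[C:1](=[O:6])[N:3](C)[SiH3:7]>>CO/[C:1]([O:6][SiH3:7])=[N:3]\C`. On the left, N3 carries a methyl group and the silyl group, and it is bonded to C1. C1 carries a methoxy group and the doubly bonded O6. The silyl group has only hydrogens beside Si7. The methoxy group and the methyl group stay in place on both sides of the arrow. The step drawn here, read from left to right, is a 1,3-shift of a silyl group from nitrogen to oxygen. What must change can be named from the drawing: Si7-O6 forms, Si7-N3 breaks, N3-C1 rises to a double bond, and C1-O6 drops to a single bond.

What could be said of the energy from the drawing alone? The forecaster reasoned that silicon would bind oxygen more strongly than nitrogen, and it reasoned that the loss of the carbonyl double bond would stand against this gain. The forecaster concluded that the two effects would nearly cancel and that the product would lie below the reactant. The forecaster pictured silicon bound to nitrogen and oxygen at once in the saddle point, and it judged that silicon should tolerate this. The forecaster argued that the electron-rich carbonyl oxygen should keep the barrier down.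

Any height needs its terms stated first: what follows is electronic energy at ωB97M-V/def2-TZVP on geometries from B3LYP-D3(BJ)/def2-SVP in the gas phase wherever nothing else is named, with each barrier counted from the reactant at its lowest located minimum. How high is the climb? The calculation finds a barrier in electronic energy above the reactant at its lowest located minimum at ωB97M-V/def2-TZVP//B3LYP-D3(BJ)/def2-SVP in the gas phase that comes to 17.9 kcal/mol. The blind forecast of 27.0 kcal/mol for the barrier in electronic energy above the reactant at its lowest located minimum at ωB97M-V/def2-TZVP//B3LYP-D3(BJ)/def2-SVP in the gas phase was 9.1 kcal/mol too high.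

A sceptic asks next whether that figure depends on the kind of energy chosen. With zero-point energy included, the calculation has a barrier in electronic energy with zero-point energy above the reactant at its lowest located minimum at ωB97M-V/def2-TZVP//B3LYP-D3(BJ)/def2-SVP in the gas phase that comes to 17.4 kcal/mol. Enthalpy comes next, with a barrier in enthalpy above the reactant at its lowest located minimum at ωB97M-V/def2-TZVP//B3LYP-D3(BJ)/def2-SVP in the gas phase that comes to 17.0 kcal/mol. The next quantity is the one on which a rate depends: the gap between the saddle point and the reactant with thermal motion at a set temperature and pressure counted in. In its harmonic form the calculation reports a barrier in free energy (harmonic, 1 atm) above the reactant at its lowest located minimum at ωB97M-V/def2-TZVP//B3LYP-D3(BJ)/def2-SVP in the gas phase that comes to 17.7 kcal/mol. What of the treatment of the low modes? The treatment after Grimme yields a barrier in free energy (low modes after Grimme, 1 atm) above the reactant at its lowest located minimum at ωB97M-V/def2-TZVP//B3LYP-D3(BJ)/def2-SVP in the gas phase that comes to 17.7 kcal/mol. And the standard state? The two remaining free energies are a barrier in free energy (harmonic, 1 M) above the reactant at its lowest located minimum at ωB97M-V/def2-TZVP//B3LYP-D3(BJ)/def2-SVP in the gas phase that comes to 17.7 kcal/mol and a barrier in free energy (low modes after Grimme, 1 M) above the reactant at its lowest located minimum at ωB97M-V/def2-TZVP//B3LYP-D3(BJ)/def2-SVP in the gas phase that comes to 17.7 kcal/mol.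

Does the height depend on the method applied to the same geometries? On the geometries optimised at B3LYP-D3(BJ)/def2-SVP, the saddle point's and those of the minima on both sides, the barrier in electronic energy above the reactant at its lowest located minimum in the gas phase comes to 20.3 kcal/mol at B3LYP-D3(BJ)/def2-SVP, 22.5 kcal/mol at M06-2X/6-311+G(d,p), 19.1 kcal/mol at M06-2X/6-31G(d), 22.1 kcal/mol at ωB97X-D/6-311+G(d,p) and 17.9 kcal/mol at ωB97M-V/def2-TZVP. Each of the other methods can also be set against the one that made the geometries. Set against B3LYP-D3(BJ)/def2-SVP, M06-2X/6-311+G(d,p)//B3LYP-D3(BJ)/def2-SVP raises the barrier, counted from the reactant at its lowest located minimum, by 2.1 kcal/mol, both in electronic energy in the gas phase. Set against B3LYP-D3(BJ)/def2-SVP, M06-2X/6-31G(d)//B3LYP-D3(BJ)/def2-SVP lowers the barrier, counted from the reactant at its lowest located minimum, by 1.3 kcal/mol, both in electronic energy in the gas phase. Set against B3LYP-D3(BJ)/def2-SVP, ωB97X-D/6-311+G(d,p)//B3LYP-D3(BJ)/def2-SVP raises the barrier, counted from the reactant at its lowest located minimum, by 1.7 kcal/mol, both in electronic energy in the gas phase.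

One question remains: where does the step lead? The step ends with a reaction energy of 11.8 kcal/mol in electronic energy between the minima at the two ends of the path at ωB97M-V/def2-TZVP//B3LYP-D3(BJ)/def2-SVP in the gas phase. It also shows a reaction energy of 13.2 kcal/mol in electronic energy between the minima at the two ends of the path at B3LYP-D3(BJ)/def2-SVP in the gas phase. The calculation adds a reaction energy of 12.1 kcal/mol in electronic energy between the separate, relaxed molecules of the two sides at ωB97M-V/def2-TZVP//B3LYP-D3(BJ)/def2-SVP in the gas phase. The blind forecast of -2.0 kcal/mol for the reaction energy in electronic energy between the separate, relaxed molecules of the two sides at ωB97M-V/def2-TZVP//B3LYP-D3(BJ)/def2-SVP in the gas phase was 14.1 kcal/mol too low.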